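The bonds to be made and broken are read from the reaction as drawn: `O=[N+]([O-])c1cccc([C:8]#[N+:6][N-:9][CH:5]=[CH2:4])c1>>O=[N+]([O-])c1cccc([C:8]2=[N:6][N:9]=[CH:5][CH2:4]2)c1`. The step drawn here, read from left to right, is a 1,5-electrocyclisation of an N-vinyl nitrile imine. C8-C4 is the one bond that forms, and none of the bonds breaks outright; the other changes are changes of bond order along a chain. The reactant is an open chain of five atoms, running C8, N6, N9, C5, C4. C8 carries no hydrogen and is bonded to a benzene ring, and that ring has a nitro group in the meta position relative to C8. C8 and N6 are joined by a triple bond. N6 carries a formal positive charge and N9 a formal negative charge, and these two nitrogens share a single bond. N9 is joined by a single bond to C5, which bears one hydrogen. C5 and C4 are joined by a double bond, and C4 is the methylene end of the chain, with two hydrogens. The two ends of the chain, C8 and C4, are the atoms that have to meet.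

When C8-C4 forms, the chain closes. C8-N6 drops to a double bond. N9-C5 rises to a double bond. C5-C4 drops to a single bond. N9-N6 is drawn as a single bond on both sides. The product is a five-membered ring of three carbons and two adjacent nitrogens, with no formal charge on N6 or N9. C4 is now a ring methylene between C8 and C5, C8 bears the nitrophenyl group, and C5 bears its one hydrogen. The nitro group is drawn the same on both sides, and its bonds stand outside the changes. Both barriers are electronic energies in the gas phase, counted from the reactant at its lowest located minimum, on geometries from B3LYP-D3(BJ)/def2-SVP. -5.1 kcal/mol: by so much this step's barrier moves from M06-2X/def2-TZVP, 18.2 kcal/mol, to ωB97M-V/def2-TZVP, 13.1 kcal/mol. That move has a median of -4.1 kcal/mol in its class (100 steps computed alike) and runs from -5.1 kcal/mol to -3.7 kcal/mol in eight of ten: this step lies at the lower edge of that span. A next step of this class computed alike: its barrier at M06-2X/def2-TZVP plus the class's median, give or take 1.0 kcal/mol, is what to expect at ωB97M-V/def2-TZVP: it held in eight of ten or more of these steps. For this step too the sum came within the allowance: 14.1 kcal/mol, 1.0 kcal/mol from its barrier at ωB97M-V/def2-TZVP; with nothing added the two barriers lie 5.1 kcal/mol apart; this step is itself among the 100 steps counted.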